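Let us look at what stands on the board. The diene `C/[CH:2]=[CH:9]/[CH:7]=[CH2:4]` has a methyl group on C2, one of its two ends, and the other end, C4, is a bare methylene. C9 and C7 sit between them and carry hydrogen alone. The aldehyde `C1COC([CH:5]=[O:6])O1` offers C5 and O6 as its reacting pair, and C5 bears a five-membered ring with two oxygens in it.

Each end of the diene can take either end of the carbonyl group. On the meta paths, C4-C5 and C2-O6 form, as we draw for the exo meta path: `C/[CH:2]=[CH:9]/[CH:7]=[CH2:4].C1COC([CH:5]=[O:6])O1>>C[C@H:2]1[CH:9]=[CH:7][CH2:4][C@H:5](C2OCCO2)[O:6]1`. On the ortho paths, C2-C5 and C4-O6 form, as we draw for the exo ortho path: `C/[CH:2]=[CH:9]/[CH:7]=[CH2:4].C1COC([CH:5]=[O:6])O1>>C[C@@H:2]1[CH:9]=[CH:7][CH2:4][O:6][C@H:5]1C1OCCO1`. Each of these two splits again by name, and we have four paths: exo meta, exo ortho, endo meta and endo ortho. All four make two new bonds. In all four, C5-O6, C2-C9 and C4-C7 drop to single bonds and C9-C7 gains double-bond character. At each transition state the reacting atoms form a ring of six atoms.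

What should we expect from the structures alone? The forecaster reasoned that the methyl group would push electron density through the diene and enlarge the frontier coefficient at C4. It also thought that C2 would have less room with the methyl group on it. Both effects should favour the meta pair of bonds. Forming C2-C5 would bring the two largest groups together at one bond, and the forecaster argued that the match between the ends would be worse. The forecaster assumed that the ring on C5 would offer no pi system and would simply take up space. It expected the exo arrangement to lie below the endo arrangement for both regiochemistries. The endo penalty should be larger on the ortho side. The forecaster expected that the exo meta path would have the lowest barrier, with endo meta, exo ortho and endo ortho coming behind it in that sequence.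

For the energies, the level is ωB97M-V/def2-TZVP//B3LYP-D3(BJ)/def2-SVP in the gas phase, the energies are given in electronic energy and a barrier is counted from the separated molecules, unless something else is named. The blind forecast that the barriers would rise in the order the exo meta path, the endo meta path, the exo ortho path and the endo ortho path does not hold: in rising order of the barrier in electronic energy above the separated molecules at ωB97M-V/def2-TZVP//B3LYP-D3(BJ)/def2-SVP in the gas phase: the endo meta path, 16.4 kcal/mol, and the exo meta path, 16.6 kcal/mol, about the same; the endo ortho path, 20.4 kcal/mol; the exo ortho path, 21.5 kcal/mol.

Now we follow each path to its saddle point. For how far a bond has come, bond orders are Wiberg bond orders in the IAO basis, at B3LYP-D3(BJ)/def2-SVP. The optimised structure has lengths of 2.02 Å for C4-C5 and 2.10 Å for C2-O6 at the transition state of the exo meta path, and on average the two forming bonds stand at 40% of their change in bond order. Next, the calculation has lengths of 2.10 Å for C2-C5 and 2.01 Å for C4-O6 at the transition state of the exo ortho path, and on average the two forming bonds stand at 41% of their change in bond order. Moving to the third path, we find lengths of 1.98 Å for C4-C5 and 2.16 Å for C2-O6 at the transition state of the endo meta path, and on average the two forming bonds stand at 39% of their change in bond order. The fourth geometry has lengths of 2.03 Å for C2-C5 and 2.04 Å for C4-O6 at the transition state of the endo ortho path, and on average the two forming bonds stand at 42% of their change in bond order.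

Let us put the two meta paths beside each other. The barrier in electronic energy above the separated molecules at ωB97M-V/def2-TZVP//B3LYP-D3(BJ)/def2-SVP in the gas phase of the exo meta path and that of the endo meta path lie 0.2 kcal/mol apart, which counts as about the same. The endo meta path and the exo meta path lie too close to name a winner. Now we bring in the ortho paths. The barrier in electronic energy above the separated molecules at ωB97M-V/def2-TZVP//B3LYP-D3(BJ)/def2-SVP in the gas phase of the endo meta path lies 4.0 kcal/mol below that of the endo ortho path. The barrier in electronic energy above the separated molecules at ωB97M-V/def2-TZVP//B3LYP-D3(BJ)/def2-SVP in the gas phase of the endo meta path lies 5.1 kcal/mol below that of the exo ortho path. The series as a whole spans a range of 5.1 kcal/mol between the lowest and the highest value of the barrier in electronic energy above the separated molecules at ωB97M-V/def2-TZVP//B3LYP-D3(BJ)/def2-SVP in the gas phase in the series.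

What sets the four saddle points apart? We can ask first how evenly the two new bonds are forming. In rising order of the synchronicity at the transition state: the endo meta path, 0.73; the exo meta path, 0.79; the endo ortho path, 0.86; the exo ortho path, 0.92. For the meta pair, at the transition state of the endo meta path, C2-O6 is less advanced than C4-C5, and at the transition state of the exo meta path, C2-O6 is less advanced than C4-C5. Then we ask where each saddle point stands along its path. On the meta side, the transition state of the endo meta path is early, and the transition state of the exo meta path is early. On the ortho side, the transition state of the endo ortho path is central, and the transition state of the exo ortho path is central.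

Now the computed reaction energies. On the board goes a reaction energy of -32.7 kcal/mol in electronic energy between the separate, relaxed molecules of the two sides at ωB97M-V/def2-TZVP//B3LYP-D3(BJ)/def2-SVP in the gas phase on the exo meta path. Beside it we write a reaction energy of -30.4 kcal/mol in electronic energy between the separate, relaxed molecules of the two sides at ωB97M-V/def2-TZVP//B3LYP-D3(BJ)/def2-SVP in the gas phase on the exo ortho path. Then comes a reaction energy of -33.7 kcal/mol in electronic energy between the separate, relaxed molecules of the two sides at ωB97M-V/def2-TZVP//B3LYP-D3(BJ)/def2-SVP in the gas phase on the endo meta path. The fourth entry is a reaction energy of -29.4 kcal/mol in electronic energy between the separate, relaxed molecules of the two sides at ωB97M-V/def2-TZVP//B3LYP-D3(BJ)/def2-SVP in the gas phase on the endo ortho path. Does the reaction energy go along with the barrier here?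

Among the four paths, in every pair that differs in both, the lower barrier in electronic energy above the separated molecules at ωB97M-V/def2-TZVP//B3LYP-D3(BJ)/def2-SVP in the gas phase goes with the lower reaction energy between the separate, relaxed molecules of the two sides; in one further pair the barrier differs though the reaction energy does not.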